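`C[N+:3](=[CH2:7])[CH-:10][C:1](C#N)=[C:6](C)[CH3:4]`

The bonds on the board are H4-C4, which breaks, and H4-C7, which forms, in the step `C[N+:3](=[CH2:7])[CH-:10][C:1](C#N)=[C:6](C)[CH3:4]>>C[N:3]([CH3:7])/[CH:10]=[C:1](/C#N)[C:6](C)=[CH2:4]`. As drawn, from left to right, this step is a [1,6] shift of hydrogen from a methyl group, cis to the dipole on the far carbon of the vinyl group, to the methylene end of a vinyl azomethine ylide, giving an N-methyl-1-aminodiene.

Let us read the left side slowly. H4 starts on C4, a methyl carbon attached to C6, and it ends on C7, the methylene carbon attached to N3. N3 bears the formal positive charge and C10 the formal negative charge, and the product as drawn carries neither. Around that one hydrogen, the drawing rewrites the skeleton. C4-C6 rises to a double bond. C1-C10 rises to a double bond. C6-C1 drops to a single bond. N3-C7 drops to a single bond. The cyano group stays on C1, and C7 ends as a methyl group on N3.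

So we have two questions for the calculation. How high is the saddle point for this passage of H4 from C4 to C7? And how much does that number depend on the level we read it at?

We locate the saddle point and the minima on both sides at B3LYP-D3(BJ)/def2-SVP in the gas phase, and every other level is a single point on those structures. What follows is electronic energy at B3LYP-D3(BJ)/def2-SVP in the gas phase, with each barrier counted from the reactant at its lowest located minimum, wherever nothing else is named. For the passage of H4, the calculation finds a 4.1 kcal/mol barrier above the reactant at its lowest located minimum, in electronic energy at B3LYP-D3(BJ)/def2-SVP in the gas phase. The first single point brings a 5.5 kcal/mol barrier above the reactant at its lowest located minimum, in electronic energy at B3LYP/6-31G(d)//B3LYP-D3(BJ)/def2-SVP in the gas phase. Next comes a 4.4 kcal/mol barrier above the reactant at its lowest located minimum, in electronic energy at B3LYP-D3(BJ)/6-31G(d)//B3LYP-D3(BJ)/def2-SVP in the gas phase.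

Now we turn to the product side of the saddle point. The optimised structures give a -23.4 kcal/mol reaction energy between the reactant and the product, each at its lowest located minimum, in electronic energy at B3LYP-D3(BJ)/def2-SVP in the gas phase. The first single point brings a -24.0 kcal/mol reaction energy between the reactant and the product, each at its lowest located minimum, in electronic energy at B3LYP/6-31G(d)//B3LYP-D3(BJ)/def2-SVP in the gas phase. The second comes to a -24.5 kcal/mol reaction energy between the reactant and the product, each at its lowest located minimum, in electronic energy at B3LYP-D3(BJ)/6-31G(d)//B3LYP-D3(BJ)/def2-SVP in the gas phase.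

Back to the barriers, then, taking the single points in the same sequence. Set against B3LYP-D3(BJ)/def2-SVP, B3LYP/6-31G(d)//B3LYP-D3(BJ)/def2-SVP raises the barrier, counted from the reactant at its lowest located minimum, by 1.4 kcal/mol; both barriers are in electronic energy in the gas phase. For the remaining single point, set against B3LYP-D3(BJ)/def2-SVP, B3LYP-D3(BJ)/6-31G(d)//B3LYP-D3(BJ)/def2-SVP moves the barrier, counted from the reactant at its lowest located minimum, by 0.3 kcal/mol: the two values count as about the same; both barriers are in electronic energy in the gas phase.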